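`Cc1ccc(/[CH:4]=[CH:9]/[C:7](C)(C)[S:6][C:3]#[N:8])cc1`

Let us start with what hangs on the atoms that react. C4 is an alkene carbon that carries the para-methylphenyl ring, and its alkene partner C9 is joined to C7. C7 carries two methyl groups and S6, and S6 is bonded to C3, the carbon of the cyano group that ends in N8. On the board we write `Cc1ccc(/[CH:4]=[CH:9]/[C:7](C)(C)[S:6][C:3]#[N:8])cc1>>Cc1ccc([C@H:4]([CH:9]=[C:7](C)C)[N:8]=[C:3]=[S:6])cc1`.

Reading across the arrow, N8-C4 is a new bond and S6-C7 is lost. C7-C9 and S6-C3 rise to double bonds, C9-C4 drops to a single bond, and C3-N8 drops from a triple to a double bond. The step drawn here, read from left to right, is a [3,3]-sigmatropic rearrangement of an allylic cyanate or thiocyanate to an isocyanate or isothiocyanate.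

The forecaster reasoned that no intermediate would form. The ring of C4, C9, C7, S6, C3 and N8 should couple both bond changes, so the path should run in one stage. The forecaster expected S6-C7 to change before N8-C4. Two methyl groups should let C7 tolerate positive charge, and the ring on C4 should stabilise the incipient allyl cation. N8 was thought to be a modest nucleophile that would bond to C4 late. The forecaster expected a favoured product and a dissociative character to keep the transition state from being late. The need to arrange the ring atoms should keep it central. The forecaster reasoned that the methyl groups and the aryl ring should lower the barrier noticeably.

For our walk along the path, unless the sentence names something else, read every energy as electronic energy at B3LYP-D3(BJ)/def2-SVP in the gas phase and every barrier as measured from the minimum at the reactant end of the path. Bond orders are Wiberg bond orders in the IAO basis.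

How many stages does the path have? The blind forecast that the path would run in one stage holds: the path has a single stage.

Watching N8-C4 and S6-C7, we find that 2% of the way along the stretch of the path in which the bonds change, the electronic energy at B3LYP-D3(BJ)/def2-SVP in the gas phase lies 3.6 kcal/mol above the minimum at the reactant end of the path; N8-C4 measures 2.92 Å (bond order 0.01), S6-C7 measures 2.05 Å (0.76).

Where does the transition state lie? The transition state is reached at 65% of the stretch of the path in which the bonds change. Returning to N8-C4 and S6-C7, we see that 65% of the way along the stretch of the path in which the bonds change, the electronic energy at B3LYP-D3(BJ)/def2-SVP in the gas phase lies 13.3 kcal/mol above the minimum at the reactant end of the path; N8-C4 measures 2.18 Å (bond order 0.27), S6-C7 measures 3.03 Å (0.12). The blind forecast that the transition state would be central holds: judged by how far the bond changes have come at the transition state, 57% on average (under 40% early, over 60% late), the transition state is central; the per cent of the stretch says where it lies on the way, which is another measure.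

How high is this saddle point? The calculation gives a 22.2 kcal/mol barrier at ωB97M-V/def2-TZVP//B3LYP-D3(BJ)/def2-SVP in the gas phase, in electronic energy, above the minimum at the reactant end of the path. Beside it stands a 13.3 kcal/mol barrier at B3LYP-D3(BJ)/def2-SVP in the gas phase, in electronic energy, above the minimum at the reactant end of the path. The blind forecast of 22.0 kcal/mol for the barrier in electronic energy above the minimum at the reactant end of the path at B3LYP-D3(BJ)/def2-SVP in the gas phase came out 8.7 kcal/mol too high.

Do S6-C7 and N8-C4 change together or one after the other? The blind forecast that S6-C7 would change before N8-C4 along the path holds: along the path S6-C7 changes before N8-C4. S6-C7 has made half of its change by 27% of the stretch of the path in which the bonds change, and N8-C4 has made half of its change by 77% of that stretch.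

The path goes on beyond the point at 65% of the stretch of the path in which the bonds change: the energy there is still 20.8 kcal/mol above the minimum at the product end of the path. Next comes a reaction energy of -7.5 kcal/mol at B3LYP-D3(BJ)/def2-SVP in the gas phase, in electronic energy, between the minima at the two ends of the path. B3LYP-D3(BJ)/def2-SVP puts this step's reaction energy too low: on the same geometries ωB97M-V/def2-TZVP gives -1.6 kcal/mol.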